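In `Clc1ccc([C:5]2=[CH:9][CH:2]=[CH:4]C[CH2:7]2)cc1>>Clc1ccc([C:5]2=[CH:7]C[CH2:4][CH:2]=[CH:9]2)cc1`, the bond to be made is H7-C4 and the bond to be broken is H7-C7. The step drawn here, read from left to right, is a [1,5]-sigmatropic hydrogen shift. The reactant is a cyclohexadiene: a six-membered carbon ring whose atoms, taken in order, are C5, C9, C2, C4, an unlabelled methylene carbon and C7. Its two double bonds lie between C5 and C9 and between C2 and C4, and the single bond C9-C2 joins them into a conjugated diene with C5 and C4 as its two ends. C5 bears a para-chlorophenyl group and no hydrogen. C9, C2 and C4 each bear one hydrogen. C7 is a ring methylene carrying H7 and one further hydrogen, and it stands between C5 and the unlabelled methylene carbon. The path of the hydrogen therefore runs along five carbons: C7, C5, C9, C2 and C4. In this step H7-C7 breaks and H7-C4 forms. In the same step, C7-C5 and C9-C2 each rise to a double bond, while C5-C9 and C2-C4 each drop to a single bond. No carbon-carbon sigma bond forms or breaks, the ring remains six-membered, and no bond of the para-chlorophenyl group changes. The product is again a cyclohexadiene, with new double bonds at C7-C5 and C9-C2: C4 is now a methylene carrying the former H7, C7 bears a single hydrogen, and C5, with its para-chlorophenyl group, is now an inner carbon of the diene. Both barriers are electronic energies in the gas phase, counted from the reactant at its lowest located minimum, on geometries from B3LYP-D3(BJ)/def2-SVP. From B3LYP-D3(BJ)/def2-SVP to ωB97M-V/def2-TZVP this step's barrier goes from 44.6 kcal/mol to 45.3 kcal/mol: by +0.7 kcal/mol. In its class, 502 steps computed alike, the same change comes to +3.3 kcal/mol in the median and to between +0.8 kcal/mol and +4.5 kcal/mol in eight of ten: this step lies under the lower end of that span. In eight of ten or more of these steps the class's median, added to the barrier at B3LYP-D3(BJ)/def2-SVP, gave the barrier at ωB97M-V/def2-TZVP to within 2.5 kcal/mol: on a next step of the class computed alike allow for that much. For this step the sum did not come within the allowance: 47.9 kcal/mol, 2.6 kcal/mol from its barrier at ωB97M-V/def2-TZVP.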